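Question: which bonds does the step `C[Si](C)(C)C[C-:7]([N+:6]#[C:3]C)[C:1](C)=[O:9]>>C[Si](C)(C)C[c:7]1[n:6][c:3](C)[o:9][c:1]1C` make and break, and between which labelled atoms?

The step drawn here, read from left to right, is a ring closure of a C-acyl nitrile ylide to an oxazole.

The one bond to be made is C3-O9, between the nitrile carbon and the carbonyl oxygen of the reactant. No bond is cut outright in the drawing; the other changes are changes of bond order, read here from the product written with localised double bonds. C3-N6, a triple bond in the reactant, drops to a double bond. C1-O9, the carbonyl double bond, drops to a single bond. C7-C1, a single bond in the reactant, rises to a double bond.

The reactant `C[C:3]#[N+:6][C-:7](C[Si](C)(C)C)[C:1](C)=[O:9]` is an open chain with no net charge, and it carries a formal positive charge on N6 and a formal negative charge on C7. The product `C[c:3]1[n:6][c:7](C[Si](C)(C)C)[c:1](C)[o:9]1` is a neutral five-membered ring that holds one oxygen and one nitrogen. The new bond closes that ring through C1, O9, C3, N6 and C7, and neither N6 nor C7 bears a formal charge in the drawing of the product. At the new bond, C3 carries a methyl group. The carbonyl carbon C1 carries a methyl group as well, and C7 carries a trimethylsilylmethyl group.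

The geometries, the harmonic frequencies and the energies all come from one level, B3LYP-D3(BJ)/def2-SVP in the gas phase; throughout this class one molecule becomes another; each reaction energy is the difference between the reactant and the product, each at its lowest located minimum: what the product side has, less what the reactant side has; free energies are for ideal gases at 298.15 K, each species at 1 atm; the entropy term of a correction is minus that temperature times the change of entropy, so a loss of entropy gives it a plus sign.

A correction of +3.1 kcal/mol leads from this step's reaction energy of -41.6 kcal/mol in electronic energy to -38.5 kcal/mol in free energy.

The number of molecules stays the same, so translation and nearly all rotation carry over: the entropy term alone comes to +1.7 kcal/mol; zero-point energy and thermal enthalpy make up the other +1.4 kcal/mol of the correction.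

Over all 17,607 computed steps in which one molecule becomes another, whatever their class, none larger than 26 non-hydrogen atoms, the median of the corrections is +0.1 kcal/mol and four in five fall between -1.6 kcal/mol and +3.1 kcal/mol; a step of an unknown class can go by the rule by the count of molecules: its electronic reaction energy alone, with a margin of 3.0 kcal/mol.

Narrowed to this class (54 counted steps) the median correction is +4.0 kcal/mol and four in five fall between +2.9 kcal/mol and +4.7 kcal/mol; this step's own correction lies inside that range.

The class's own rule puts the reaction energy in free energy of a further step of the class at its electronic reaction energy plus 4.0 kcal/mol, margin 1.1 kcal/mol, and at least four in five of the counted corrections lie that near the median; neither margin says how accurate a reaction energy is at this level: each measures the spread of the correction.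

Worked on this step, the rule by the count of molecules keeps -41.6 kcal/mol; the calculation has -38.5 kcal/mol; the two lie 3.1 kcal/mol apart, outside the count's margin of 3.0 kcal/mol.

The class's rule, worked likewise: -41.6 kcal/mol plus 4.0 kcal/mol gives -37.6 kcal/mol, and that lies 0.9 kcal/mol from the computed -38.5 kcal/mol, inside the class's margin of 1.1 kcal/mol; here the class's rule comes nearer. With the geometries unchanged, a better level, ωB97M-V/def2-TZVP, gives this step an electronic reaction energy of -50.4 kcal/mol.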